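A: Here is the step as drawn: `N1C(=O)C2(CCN(S(=O)(CCc3c([c:2]c(cc3C)N(C(=O)C)C[CH:4]=[CH2:3])C)=O)CC2)N=C1C1CCCCC1>>C1N(CCC2(C1)C(=O)NC(=N2)C1CCCCC1)S(=O)(=O)CCc1c(C)cc2[c:2]([C@H:4]([CH2:3])CN2C(C)=O)c1C`. The bond C4-C2 forms and C3-C4 turns into a single bond. The drawing shows no bond breaking.

B: What kind of step is this?

A: As drawn, the step is a closure of a five-membered ring by an aryl radical at an allyl group.

B: What sits around the reacting atoms?

A: C2 is the ring carbon with the open valence, and it bears no hydrogen. One ring neighbour of C2 carries the nitrogen, and the other carries a methyl group. That nitrogen also bears the acetyl group and the allyl chain. C4 is the inner carbon of the double bond, and C3 is its terminal methylene.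

B: So the questions are plain. How far apart are C4 and C2 at the transition state? And how much has the double bond stretched there?

A: The double bond shows C3-C4 measuring 1.32 Å in the path's first minimum. The calculation returns a C4-C2 length of 2.31 Å at the transition state, alongside C3-C4 at 1.35 Å at the saddle.

B: And in the closed ring, where C3 is bonded to C4 alone among the heavy atoms?

A: The optimised structure shows C4-C2 of length 1.52 Å at the path's product end, with C3-C4 measuring 1.49 Å at the product end of the path.

B: How large is the barrier, and where does the step finish in energy?

A: For the energies, numbers mean gas-phase free energy (1 atm, 298 K, low modes after Grimme), counted from the starting minimum. Behind both energies and geometries stands OrbMol v2 (a neural network potential). The computation returns a barrier of 3.9 kcal/mol. Next comes a -32.2 kcal/mol reaction energy, from the first minimum to the last. One starting conformer stands behind the barrier. The potential imitates ωB97M-V with def2-TZVPD.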